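`C[C:5](C)=[N+:6](C(F)(F)F)[BH3-:8]>>C[CH:5](C)[N:6](C(F)(F)F)[BH2:8]`

`C[C:5](C)=[N+:6](C1CC1)[BH3-:8]>>C[CH:5](C)[N:6](C1CC1)[BH2:8]`

Taken from left to right as drawn, each of the two reactions is a hydride shift from boron to carbon in the Lewis adduct of a borane and an imine.

The single change between the two structures is the group on N6: a trifluoromethyl group in the trifluoromethyl member, a cyclopropyl group in the cyclopropyl member. In each member the left-hand side is one molecule, the adduct, in which N6 carries a formal positive charge and stands double-bonded to C5, while B8 carries a formal negative charge and holds three hydrogens, H8 among them. The right-hand side is again one molecule, with no formal charges, and there B8 holds two hydrogens. The right-hand side has the new bond H8-C5, which the left-hand side does not have; B8-H8 is lost, and C5-N6 drops to a single bond. On both sides the changed group sits on N6, itself an atom whose bonds change, with C5 and B8 as its neighbours.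

Only the kind of energy changes; level and medium stay B3LYP-D3(BJ)/def2-SVP and the gas phase; reaction energies are ranked with their signs, the more negative being the lower, and not ranked at 1.0 kcal/mol or less apart; reactants and products keep the structures optimised at B3LYP-D3(BJ)/def2-SVP, where their harmonic frequencies are computed as well; a reaction energy is, for both members, the difference between the reactant and the product, each at its lowest located minimum, left-hand side subtracted from right-hand side; in the free energies the temperature is 298.15 K and each molecule is an ideal gas at 1 atm. In electronic energy the reaction energy of the trifluoromethyl member is -34.0 kcal/mol and that of the cyclopropyl member -24.1 kcal/mol; the two differ by 9.9 kcal/mol, with the trifluoromethyl member the lower. The trifluoromethyl member has a reaction energy of -30.7 kcal/mol in free energy, the cyclopropyl member one of -20.9 kcal/mol; the difference comes to 9.8 kcal/mol, and the lower value belongs to the trifluoromethyl member. The cyclopropyl member's reaction energy less the trifluoromethyl member's equals the energy of an exchange on paper, in which the cyclopropyl member's reaction runs forwards and the trifluoromethyl member's backwards. From electronic energy to free energy, +3.3 kcal/mol is the shift of the trifluoromethyl member's reaction energy and +3.2 kcal/mol that of the cyclopropyl member's: the difference goes from +9.9 kcal/mol to +9.8 kcal/mol, a change of 0.1 kcal/mol. In this class, where 130 pairs of 95 reactions are counted, by size, reaction energies shift by 2.0 kcal/mol in the median and differences change by 0.5 kcal/mol; eight in ten differences change by no more than 1.1 kcal/mol; a lower member can be named in electronic energy in 86 pairs: in free energy the same member is lower in 70, the other in none, and the call is too close in 16; this pair was itself counted for the class. For one more pair from the class, carry the difference in electronic energy over unchanged; eight times out of ten the difference in free energy lies within 1.1 kcal/mol of that; in 70 of the 86 ranked pairs the lower member stays the same; a difference changes by 0.5 kcal/mol in the median, a reaction energy on its own shifts by 2.0 kcal/mol: at least twice as much; the 1.1 kcal/mol reflects how the differences scatter, not how accurate the harmonic treatment is. The rule, applied to this pair, misses by 0.1 kcal/mol, within the 1.1 kcal/mol allowed; the trifluoromethyl member stays the lower member, in electronic energy and in free energy.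

How often such an estimate holds was counted on some computed cases of the class; for further cases it may hold less often.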